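`O=[S:8]1(=O)[CH2:6][CH:2]=[CH:1][C:3](F)=[CH:5][CH2:10]1`

The sulfur S8 carries two oxygens and has a methylene group on each side, C6 and C10. Next to C6 stands C2, one end of the C2-C1 double bond; next to C10 stands C5, one end of the C3-C5 double bond. The fluorine is on C3, and C3 is joined to C1. The reaction as drawn is `O=[S:8]1(=O)[CH2:6][CH:2]=[CH:1][C:3](F)=[CH:5][CH2:10]1>>O=[S:8]=O.F/[C:3](=[CH:1]/[CH:2]=[CH2:6])[CH:5]=[CH2:10]`. The step drawn here, read from left to right, is a cheletropic loss of sulfur dioxide from a 2,7-dihydrothiepine 1,1-dioxide to a hexa-1,3,5-triene whose middle double bond is cis along the chain. The seven-membered ring of the reactant is made up of S8, C6, C2, C1, C3, C5 and C10. C3 lies two bonds from C10 and three bonds from C6. Two bonds break, C6-S8 and C10-S8, and both of them belong to S8, which leaves bearing only its two oxygens, as sulfur dioxide. Along the carbons, C6-C2 rises to a double bond, C1-C3 rises to a double bond and C5-C10 rises to a double bond, while C2-C1 drops to a single bond and C3-C5 drops to a single bond. The ring is gone: C6 and C10 are now the methylene ends of an open chain, each in a new double bond, and the fluorine stands on the new middle double bond. The two barriers are taken from the reactant at its lowest located minimum; one level serves throughout, B3LYP-D3(BJ)/def2-SVP, for geometries and harmonic frequencies too; free energies are for an ideal gas at 1 atm, 298.15 K; in this class one molecule passes through the saddle point. A Gibbs free energy of activation adds to the electronic barrier the changes in zero-point energy, thermal enthalpy and, times minus the temperature, entropy. This step's barrier is 19.5 kcal/mol in electronic energy and 15.6 kcal/mol in free energy: a correction of -3.9 kcal/mol. Taken alone the entropy term amounts to -1.8 kcal/mol; with one molecule, translation is kept and rotation nearly so, and what changes is vibration. 109 steps of the class are counted: their median correction is -4.0 kcal/mol, and four of five run from -4.7 kcal/mol to -3.1 kcal/mol; this step's correction lies inside that range. On a further step of the class take 4.0 kcal/mol off the electronic barrier and keep a margin of 0.9 kcal/mol: that held in at least four of five counted steps. Here: 15.5 kcal/mol with the median correction, 15.6 kcal/mol by the calculation: 0.1 kcal/mol apart, inside the margin. B3LYP-D3(BJ)/def2-SVP puts this step's electronic barrier too low: on the same geometries ωB97M-V/def2-TZVP gives 36.4 kcal/mol.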